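`C[N+:1](C)([CH2:4][C:3](C1CCC1)=[CH2:6])[O-:7]`

A: Start at the nitrogen. N1 carries two methyl groups, the oxygen O7 and the methylene carbon C4. It bears a formal plus charge, and O7, which has no other neighbour, bears a formal minus charge.

B: And what stands next to C4?

A: C4 is joined to C3, and C3 bears a cyclobutyl group and a double bond to the methylene end C6. The cyclobutyl group has four ring carbons. The atoms O7, N1, C4, C3 and C6 make an open chain, with O7 at one end and C6 at the other.

B: Write the step out for me.

A: Drawn in full, the step is `C[N+:1](C)([CH2:4][C:3](C1CCC1)=[CH2:6])[O-:7]>>C[N:1](C)[O:7][CH2:6][C:3](C1CCC1)=[CH2:4]`. The step drawn here, read from left to right, is a [2,3]-Meisenheimer rearrangement of an allylic amine oxide.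

B: Which bonds change in the drawing?

A: C6-O7 forms and C4-N1 breaks. C3-C4 rises to a double bond, and C6-C3 drops to a single bond. In the drawn product O7 links N1 to C6, C4 is the new methylene end, and no formal charge remains.

B: Then we follow the path. What setting do the energies have?

A: The setting, unless another is named: electronic energy, B3LYP-D3(BJ)/def2-SVP, the gas phase, with a barrier measured from the minimum at the reactant end of the path. The bond orders are of Wiberg's kind, in the IAO basis. Watch C6-O7 and C4-N1. 24% of the way along the stretch of the path in which the bonds change, the electronic energy at B3LYP-D3(BJ)/def2-SVP in the gas phase lies 8.6 kcal/mol above the minimum at the reactant end of the path; C6-O7 measures 2.52 Å (bond order 0.11), C4-N1 measures 1.81 Å (0.63).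

B: Where does the transition state lie?

A: The transition state is reached at 50% of the stretch of the path in which the bonds change.

B: How high does it stand?

A: The climb comes out as an 11.2 kcal/mol barrier above the minimum at the reactant end of the path, in electronic energy at B3LYP-D3(BJ)/def2-SVP in the gas phase. Beside it stands a 22.2 kcal/mol barrier above the minimum at the reactant end of the path, in electronic energy at ωB97M-V/def2-TZVP//B3LYP-D3(BJ)/def2-SVP in the gas phase.

B: And how far have C6-O7 and C4-N1 come at that saddle point?

A: At the transition state the two forming and breaking bonds stand, on average, at 45% of their change in bond order; under 40% counts as early and over 60% as late, so it is central; the per cent of the stretch measures something else, the place on the way.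

B: Do C6-O7 and C4-N1 change together, or one after the other?

A: Along the path C6-O7 lags behind C4-N1.

B: At what places on the stretch does each reach the midpoint of its change?

A: C4-N1 reaches half of its change at 40% of the stretch of the path in which the bonds change, and C6-O7 reaches half of its change at 66% of that stretch. Along the path the bonds change in one stage.

B: What do C6-O7 and C4-N1 show at the close of the stretch?

A: 100% of the way along the stretch of the path in which the bonds change, the electronic energy at B3LYP-D3(BJ)/def2-SVP in the gas phase lies 4.1 kcal/mol below the minimum at the reactant end of the path; C6-O7 measures 1.48 Å (bond order 0.89), C4-N1 measures 2.58 Å (0.04). At 100% of that stretch the path is not yet at its end: the energy there lies 13.6 kcal/mol above the minimum at the product end of the path. The step has a reaction energy that comes to -17.7 kcal/mol between the minima at the two ends of the path, in electronic energy at B3LYP-D3(BJ)/def2-SVP in the gas phase.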